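`O=[CH:2][N+:12]#[C:11][NH:7][O-:3]>>O=[CH:2][O:3][NH:7][C:11]#[N:12]` is the first reaction, and `C=[CH:10]/[C:13](C)=[NH+:5]\[CH2-:8]>>C=[C:10]=[C:13](C)[NH:5][CH3:8]` is the second reaction. Between the move of a formyl group from nitrogen to oxygen along a charged chain and the move of a hydrogen that turns a charged imine into an allene, which has the higher barrier, counted in electronic energy and counted in free energy?

Start with the first reaction and walk along it atom by atom. The reactant, `O=[CH:2][N+:12]#[C:11][NH:7][O-:3]`, is an open chain of six heavy atoms, with no ring and no branch. At one end stands a formyl group: C2 carries a double bond to an unlabelled oxygen and one hydrogen. C2 is bonded to N12, and N12 bears the formal plus charge. N12 is joined to C11 by a triple bond. C11 is bonded to N7, a nitrogen with one hydrogen on it. N7 carries O3, which sits at the other end of the chain and bears the formal minus charge. The two charges stand three bonds apart, and the molecule is neutral overall.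

Now what changes. The bond C2-O3 forms, and the bond C2-N12 breaks. Read off the labels, the formyl group leaves N12 and ends up on O3. Counting along the reactant, three atoms lie between C2 and O3: N12, C11 and N7. The product, `[N:12]#[C:11][NH:7][O:3][CH:2]=O`, strings the same atoms differently. The formyl carbon C2 now holds two oxygens, the doubly bonded one and O3; the unit is a formate ester. O3 is bonded to N7, N7 still has its hydrogen, and N7 is bonded to C11. C11 and N12 make a cyano group at the end of the chain. Both formal charges are gone from the drawing. The order of the heavy atoms along the chain has changed: N12 was inside and is now an end, O3 was an end and is now inside. The hydrogen on C2 and the hydrogen on N7 stay where they are. The triple bond between C11 and N12 and the single bond between N7 and O3 are drawn alike on both sides of the arrow.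

The second reaction has six heavy atoms as well, and its chain branches. The reactant, `C=[CH:10]/[C:13](C)=[NH+:5]\[CH2-:8]`, opens with a terminal methylene, double-bonded to C10. C10 carries one hydrogen, H10, and a single bond to C13, so the methylene and C10 make a vinyl group on C13. C13 also bears a methyl group, the branch, and a double bond to N5. N5 has a hydrogen of its own and bears the formal plus charge. N5 is bonded to C8, a methylene carbon with the formal minus charge, so here the two charges sit on neighbouring atoms.

What changes is the place of one hydrogen. The bond C8-H10 forms, and the bond C10-H10 breaks. C13-C10 rises to a double bond. The product, `C=[C:10]=[C:13](C)[NH:5][CH3:8]`, has three carbons in a row joined by two double bonds: the terminal methylene, C10 and C13, an allene. C10 now bears no hydrogen at all. C13 keeps its methyl group and its link to N5, and N5 keeps its hydrogen, yet every bond around N5 is now single. C8, with the former H10 on it, has become a methyl group on N5, and the whole product is an allene with a methylamino group. The formal charges are gone here too. Each heavy atom has the same heavy neighbours on both sides of the arrow; H10 is the one atom that has changed partner.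

Side by side, the drawings share a few things. Each reaction has six heavy atoms, and neither reactant nor product holds a ring in either case. Each reactant carries one formal plus and one formal minus on separate atoms, and each product carries no formal charge. They part on plenty of other points. The heavy atoms of the first reaction are two carbons, two nitrogens and two oxygens; those of the second reaction are five carbons and one nitrogen. In the first reaction a whole formyl group changes partner and the order of the heavy atoms changes with it. In the second reaction a lone hydrogen changes partner and the order of the heavy atoms stays. For the pairing itself, one or more of the bonds that form or break in the second reaction end at a hydrogen atom, in the first reaction none does; both start from one molecule and end as one; the two are paired because their electronic barriers lie within 5.0 kcal/mol, their heavy atoms within three, they share no molecule and are not of one class.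

Back to the drawings for a count of hydrogens. The reactant of the first reaction holds them on C2 and N7, one each. The reactant of the second reaction has two on the terminal methylene, one on C10, three on the methyl group, one on N5 and two on C8.

All barriers here stand at ωB97M-V/def2-TZVP on geometries from B3LYP-D3(BJ)/def2-SVP in the gas phase; each barrier is counted from the minimum at the reactant end of the path. A frequency calculation at B3LYP-D3(BJ)/def2-SVP gives the zero-point and thermal terms; the temperature is 298.15 K. The barrier of the first reaction, kind by kind, in kcal/mol: 27.4 (electronic energy), 25.8 (with zero-point energy), 25.6 (enthalpy), 26.4 (free energy, harmonic, 1 atm), 26.2 (free energy, low modes after Grimme, 1 M). For the second reaction, in kcal/mol: 22.8 in electronic energy, 20.0 with zero-point energy, 19.5 as an enthalpy, 20.7 as a free energy (harmonic, 1 atm), 20.4 as a free energy (low modes after Grimme, 1 M). A move of the standard state from 1 atm to 1 M changes neither free-energy barrier: one species goes in and one saddle point comes out in each reaction. The low modes' treatment after Grimme moves the first reaction's barrier by about -0.2 and the second's by about -0.2 kcal/mol in the last step, apart from the standard state.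

The first reaction's barrier is the higher in both: by 4.6 kcal/mol in electronic energy and by 5.8 kcal/mol in free energy (low modes after Grimme, 1 M), a gap wider by 1.2 kcal/mol. Step by step, the first reaction's barrier less the second's changes by +1.2 with zero-point energy, by +0.3 on the way to enthalpy, by -0.4 on the way to free energy and by +0.1 kcal/mol in the last step: together +1.2 kcal/mol, from +4.6 kcal/mol in electronic energy to +5.8 kcal/mol in free energy (low modes after Grimme, 1 M); a plus raises the first reaction's barrier against the second's. The largest of the four parts is that of zero-point energy; among pairs of this kind (a hydrogen at the changing bonds in one reaction alone; both from one molecule to one) drawn as this one is, computed alike, in which one step leads at all, it is that step in 74 of every 100. With zero-point energy the second reaction's barrier changes by -2.8 and the first reaction's by -1.6 kcal/mol: the lower step, by 1.2 kcal/mol, is the second reaction's.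

C10-H10 breaks in the second reaction, and it sits on C10, the carbon between the terminal methylene and C13. In the calculation, the first reaction has two modes above 2,500 cm-1 in the reactant and two at the saddle point; the second has nine and eight; in both the first count equals the number of bonds to hydrogen atoms; the second reaction has one such mode fewer at its saddle point and one bond to hydrogen that breaks, C10-H10; the first reaction has none fewer and none that breaks. Split into the stretches of bonds to hydrogen and everything else, the first reaction's zero-point step has +0.7 from the modes above 2,500 cm-1 and -2.3 kcal/mol from all other modes together, the second's -4.9 and +2.1 kcal/mol: the part of the modes above 2,500 cm-1 is the lower in the second reaction, by 5.6 kcal/mol. With the hydrogen move set beside the formyl move, as in 79 of 100 pairs of this kind, the reaction with a hydrogen among the atoms whose bonds form or break has the lower zero-point step; this share is counted over all pairs of the kind, and asks only which zero-point step is the lower. The modes above 2,500 cm-1 are the stretches of the bonds to hydrogen; in the second reaction the hydrogen whose bond breaks has no such stretch at the saddle point, and that stretch's zero-point energy comes off the barrier; of the 5.6 kcal/mol that the modes above 2,500 cm-1 put between the two zero-point steps, all other modes together take back 4.4 kcal/mol.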